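What does each molecule become in this step, and which bonds change: `C[Se:7]c1ccc(C#N)cc1.C[C:4](=[O:5])[O:6][OH:9]>>C[Se@:7](c1ccc(C#N)cc1)=[O:9].C[C:4]([OH:5])=[O:6]`?

Start with what surrounds the reacting atoms. On the left, Se7 is a selenium atom with two carbon neighbours: a methyl group and a benzene ring that carries a cyano group para to the selenium. The second molecule on the left is peracetic acid. Its C4 bears a methyl group, a double bond to O5 and a single bond to O6; O6 is joined to O9, and O9 carries H9.

As drawn, from left to right, this step is an oxidation of a selenide to the selenoxide by a peracid.

On the right stand two molecules as well. The first is the selenoxide, where O9 is drawn on Se7 by a double bond and the drawing marks Se7 as a stereocentre with a defined configuration. The second is acetic acid, with the former H9 on O5 and a double bond from C4 to O6.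

Read the two sides bond by bond. Two bonds are new: Se7-O9 forms, and H9-O5 forms. Two bonds are gone: O9-O6 breaks, and O9-H9 breaks. O9 passes from O6 to Se7, and H9 passes from O9 to O5. At C4 the two oxygens exchange roles as drawn: C4-O5 drops to a single bond, and O6-C4 rises to a double bond. O6 has two neighbours on the left, C4 and O9, and on the right its one neighbour is C4.

The geometries come from B3LYP-D3(BJ)/def2-SVP and stay the same at both levels; a reaction energy is the difference between the separate, relaxed molecules of the two sides; the energies are electronic, in the gas phase. The reaction energy of this step is -21.8 kcal/mol at B3LYP/def2-SVP, -22.8 kcal/mol at B3LYP-D3(BJ)/def2-SVP: a shift of -1.0 kcal/mol. Over 36 counted steps of this class, shifts run from -1.5 kcal/mol to -0.8 kcal/mol in eight cases of ten, with a median of -1.0 kcal/mol; this step, one of those counted, lies inside that span. Given a further step of the class, take 1.0 kcal/mol off the value at B3LYP/def2-SVP, and the result estimates that step's reaction energy at B3LYP-D3(BJ)/def2-SVP; 0.5 kcal/mol is the margin, as far as that span reaches from the median; that margin is on the change of level alone. On this step -21.8 kcal/mol less 1.0 kcal/mol gives -22.8 kcal/mol, which is the value computed at B3LYP-D3(BJ)/def2-SVP to the tenth.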